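`FC[C:7](CF)=[O+:3][O-:1].CC(C)(C)[OH:4]`

Notes to self, starting from the drawing. C7 carries two fluoromethyl groups and a double bond to O3. O3 bears a formal positive charge and is joined to O1, which bears a formal negative charge. On the other molecule, O4 carries a tert-butyl group and H4. The step as drawn: `FC[C:7](CF)=[O+:3][O-:1].CC(C)(C)[OH:4]>>CC(C)(C)[O:4][C:7](CF)(CF)[O:3][OH:1]`.

As drawn, from left to right, this step is an addition of the O-H bond of a single water or alcohol molecule across a carbonyl oxide, computed in the gas phase.

Partner A is `[O-:1][O+:3]=[C:7](CF)CF`, which bears O1, O3 and C7, and partner B is `CC(C)(C)[OH:4]`, which bears O4 and H4.

Comparing the two sides of the drawing, C7-O4 and O1-H4 form and O4-H4 breaks. C7-O3 drops to a single bond. In the product, C7 carries both fluoromethyl groups, O3 and O4, while O1 bears the former H4.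

That leaves several open questions for me to work through. How long are the three bonds at the saddle point, and how far has each one come? How does the hydrogen travel between the two oxygens? Which partner gives electrons? What does it cost to bend each partner into shape? How high is the climb, and where does the step end?

Geometry comes first. The saddle point shows lengths of 1.94 Å for C7-O4 and 1.43 Å for O1-H4 and 1.09 Å for O4-H4 at the transition state. For scale, the path starts from an O4-H4 distance of 0.98 Å at the reactant end of the path and finishes with a C7-O4 distance of 1.40 Å at the product end of the path and an O1-H4 distance of 0.98 Å.

To turn those distances into progress, I need a common measure. Here, bond orders are Wiberg bond orders in the IAO basis and charges are IAO charges, at B3LYP-D3(BJ)/def2-SVP. C7-O4 stands at 39% of its change in bond order at the transition state; O1-H4 stands at 27% of its change in bond order; O4-H4 stands at 25% of its change in bond order. The three forming and breaking bonds have made 30% of their change in bond order on average. The optimised saddle point also has C7-O3 with a bond order of 1.32, and the step comes with a synchronicity of 0.86 at the transition state.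

Now the hydrogen. Following H4, along the path O1-H4 and O4-H4 change together, and O1-H4 and O4-H4 are about equally far along at the transition state. For the path as a whole, the path has a single stage, and this is an early transition state.

On to the electrons. In the calculation, partner B has given up 0.10 e of charge at the transition state, and partner A has taken up 0.10 e of charge at the transition state. On the orbital side, the gap from the HOMO of partner B to the LUMO of partner A at B3LYP-D3(BJ)/def2-SVP, 4.9 eV, is smaller than the gap from the HOMO of partner A to the LUMO of partner B at B3LYP-D3(BJ)/def2-SVP, 7.8 eV.

Next is the cost of reaching this shape, which needs energies. Energies are given in electronic energy with zero-point energy at ωB97M-V/def2-TZVP//B3LYP-D3(BJ)/def2-SVP in the gas phase and a barrier is counted from the complex of the two partners, unless something else is named. For the two bent partners, the electronic distortion energy of partner B at B3LYP-D3(BJ)/def2-SVP in the gas phase, 8.3 kcal/mol, is smaller than that of partner A, 19.1 kcal/mol. Next to those costs comes an electronic interaction energy of -36.9 kcal/mol between the two distorted partners at the transition state at B3LYP-D3(BJ)/def2-SVP in the gas phase.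

The climb itself comes out as a barrier of 8.1 kcal/mol at ωB97M-V/def2-TZVP//B3LYP-D3(BJ)/def2-SVP in the gas phase, in electronic energy with zero-point energy, above the complex of the two partners. The step ends with a -28.9 kcal/mol reaction energy at ωB97M-V/def2-TZVP//B3LYP-D3(BJ)/def2-SVP in the gas phase, in electronic energy with zero-point energy, between the minima at the two ends of the path.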